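Look at the drawing on the board: `CC[C:4](C)=[N+:1]=[N-:3].FC(F)(F)OC[C:5]#[CH:8]>>CC[C@:4]1(C)[N:1]=[N:3][C:5](COC(F)(F)F)=[CH:8]1`. Partner A is `CC[C:4](C)=[N+:1]=[N-:3]`, which bears N1, N3 and C4, and partner B is `[CH:8]#[C:5]COC(F)(F)F`, which bears C5 and C8. Which groups sit on the reacting atoms? C4 carries an ethyl group and a methyl group, and it is double-bonded to N1, which in turn is joined to the terminal nitrogen N3. On the alkyne, C8 is the end carbon and carries one hydrogen, while C5 carries a methylene group, linked through oxygen to the trifluoromethyl group.

As drawn, from left to right, this step is a 1,3-dipolar cycloaddition of a diazo compound to an alkyne.

Now, what has to change? Two bonds form, C4-C8 and N3-C5. C4-N1 drops to a single bond, and the carbon-carbon triple bond ends up as a double bond. The product is a five-membered ring holding C4, N1, N3, C5 and C8. That leaves you with some open questions. Which new bond changes first? How far has each one come at the transition state? Which partner gives electrons? And what does the whole step cost?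

The bond orders are of Wiberg's kind, in the IAO basis and the charges are IAO charges, at B3LYP-D3(BJ)/def2-SVP. Go to the transition state. The optimised structure has C4-C8 at 2.22 Å and N3-C5 at 2.43 Å at the transition state. How far has each new bond come? C4-C8 has made 29% of its change in bond order, and N3-C5 has made 18% of its change in bond order. Along the path C4-C8 changes before N3-C5. What about the bonds already present in the two partners? You read a bond order of 1.29 for C4-N1 at the transition state, a bond order of 2.29 for N1-N3 and a bond order of 2.58 for C8-C5. Where does that place the structure on the path? On average the two forming bonds stand at 24% of their change in bond order, and this is an early transition state. Along the path the bonds change in one stage.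

Which partner gives electrons? Set the two frontier gaps side by side: the gap from the HOMO of partner B to the LUMO of partner A at B3LYP-D3(BJ)/def2-SVP, 7.0 eV, is larger than the gap from the HOMO of partner A to the LUMO of partner B at B3LYP-D3(BJ)/def2-SVP, 5.4 eV. Then go to the atoms of the bond C4-C8. On partner A you find a charge of -0.06 e on C4 at the reactant end of the path and a charge of 0.04 e on C4 at the transition state. On partner B you find a charge of -0.21 e on C8 at the reactant end of the path and a charge of -0.23 e on C8 at the transition state.

Now for the energies: energies are given in electronic energy with zero-point energy at ωB97M-V/def2-TZVP//B3LYP-D3(BJ)/def2-SVP in the gas phase and a barrier is counted from the complex of the two partners, unless something else is named. How high is the barrier? The calculation gives a barrier that comes to 12.6 kcal/mol above the complex of the two partners, in electronic energy with zero-point energy at ωB97M-V/def2-TZVP//B3LYP-D3(BJ)/def2-SVP in the gas phase. What does it take to bend each partner into shape? The electronic distortion energy of partner B at B3LYP-D3(BJ)/def2-SVP in the gas phase, 7.4 kcal/mol, is smaller than that of partner A, 13.3 kcal/mol. Against that bending stands an electronic interaction energy of -15.7 kcal/mol between the two distorted partners at the transition state at B3LYP-D3(BJ)/def2-SVP in the gas phase. And where does the step end, once the ring is closed? The path arrives at a reaction energy that comes to -53.8 kcal/mol between the minima at the two ends of the path, in electronic energy with zero-point energy at ωB97M-V/def2-TZVP//B3LYP-D3(BJ)/def2-SVP in the gas phase.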